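`C[C:1]1=[CH:4][CH:9]=[C:6](C)[CH2:10][S:7](=O)(=O)[CH2:5]1`

Two bonds have to break, C10-S7 and C5-S7, and no bond between new partners has to be made: `C[C:1]1=[CH:4][CH:9]=[C:6](C)[CH2:10][S:7](=O)(=O)[CH2:5]1>>C[C:1](/[CH:4]=[CH:9]\[C:6](C)=[CH2:10])=[CH2:5].O=[S:7]=O`. As drawn, from left to right, this step is a cheletropic loss of sulfur dioxide from a 2,7-dihydrothiepine 1,1-dioxide to a hexa-1,3,5-triene whose middle double bond is cis along the chain.

The reactant, `C[C:1]1=[CH:4][CH:9]=[C:6](C)[CH2:10][S:7](=O)(=O)[CH2:5]1`, is a seven-membered ring of six carbons and one sulfur. S7 carries two oxygens and is bonded to the methylene carbons C5 and C10. C1, the ring neighbour of C5, bears a methyl group, and C6, the ring neighbour of C10, bears the other one. C4 and C9 each carry a single hydrogen. The double bonds of the reactant lie at C4-C1 and C6-C9, with C9-C4 as the single bond between them. The product side holds two separate molecules. One is the open chain `[CH2:5]=[C:1](C)/[CH:4]=[CH:9]\[C:6](=[CH2:10])C`, six carbons long, running C5, C1, C4, C9, C6, C10 from one methylene end to the other. The other is sulfur dioxide, `O=[S:7]=O`, which is S7 with its two oxygens. Inside the carbon skeleton the drawn double bonds change places. C1-C5 rises to a double bond. C9-C4 rises to a double bond. C10-C6 rises to a double bond. C4-C1 drops to a single bond. C6-C9 drops to a single bond.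

In this class one molecule becomes two; a single level serves throughout, B3LYP-D3(BJ)/def2-SVP in the gas phase, for geometries and harmonic frequencies too; each reaction energy is the difference between the separate, relaxed molecules of the two sides: what the product side has, less what the reactant side has; each species counts as an ideal gas at 1 atm, 298.15 K. In electronic energy the reaction energy is 21.7 kcal/mol, in free energy 3.1 kcal/mol: this step's correction comes to -18.6 kcal/mol. By itself the entropy term is -15.8 kcal/mol: each of the two products has translation and rotation of its own, where the one reactant had a single share; the rest of the correction, -2.8 kcal/mol, is zero-point energy and thermal enthalpy. For the 8,144 computed steps of whatever class in which one molecule becomes two, the largest with 24 non-hydrogen atoms, around a median of -15.1 kcal/mol, four in five of the corrections lie from -17.1 kcal/mol to -13.3 kcal/mol; for a similar step of a class not counted here: take 15.1 kcal/mol off its electronic reaction energy; margin 2.0 kcal/mol. That margin comes from the steps counted, most of which lose a small molecule, and does not hold for every class: many steps that split a molecule take off about 18 kcal/mol. In this one class 137 steps are counted: median correction -18.0 kcal/mol, four fifths of them between -18.7 kcal/mol and -17.6 kcal/mol; the step told here stands inside that range. Knowing the class sharpens the estimate: take 18.0 kcal/mol off the electronic reaction energy of a further step to reach the one in free energy, margin 0.7 kcal/mol, that range's farthest reach from its median; the two margins come from how far the corrections scatter; the error of the level itself is in neither. For this step the coarser estimate is 6.6 kcal/mol, the computed value 3.1 kcal/mol: 3.5 kcal/mol away, outside the coarser rule's margin of 2.0 kcal/mol. The class's rule, worked likewise: 21.7 kcal/mol less 18.0 kcal/mol gives 3.7 kcal/mol, 0.6 kcal/mol from the computed 3.1 kcal/mol, inside the class's margin of 0.7 kcal/mol; the nearer estimate is the class's.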